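The ring of atoms in which the bonds change at the transition state has five members, and the reaction as drawn shows which: `N#C[C:5]#[N+:6][O-:4].CO[C:8]1=[CH:7]CCCC1=O>>CO[C@:8]12C(=O)CCC[C@H:7]1[C:5](C#N)=[N:6][O:4]2`. They are C5, N6 and O4 of the first reactant and C7 and C8 of the second. The first reactant, `N#C[C:5]#[N+:6][O-:4]`, is a nitrile oxide with a cyano group on its carbon: C5 carries that group and is triply bonded to N6, N6 bears a formal positive charge, and O4, singly bonded to N6, bears a formal negative charge. Its two ends are therefore C5 and O4, with N6 between them. The second reactant, `CO[C:8]1=[CH:7]CCCC1=O`, is a six-membered ring with a ketone carbonyl group. Its one carbon-carbon double bond joins C7, which carries one hydrogen, to C8, which carries a methoxy group and stands next to the carbonyl carbon.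

In the product, `CO[C@:8]12C(=O)CCC[C@H:7]1[C:5](C#N)=[N:6][O:4]2`, C5 is bonded to C7 and O4 is bonded to C8, so each end of the first reactant has taken one carbon of the double bond. Two bonds form in this one step, and nothing leaves: every heavy atom of both reactants stands in the product. The product as drawn holds a new five-membered ring, made up of O4, N6, C5, C7 and C8, which shares C7 and C8 with the six-membered ring. C5 keeps its cyano group and now has a double bond to N6, and N6 stays bonded to O4, with no formal charge on either atom. C7 keeps its hydrogen and is singly bonded to C8. C8 now has four single bonds, two of them to oxygen: the methoxy oxygen and O4.

How high is the barrier of this step?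

Each number in a solvent rests on single points at the gas-phase geometries, in electronic energy at B3LYP-D3(BJ)/def2-SVP, and is set against the gas phase; the barrier is counted from the complex of the two partners; up to 0.5 kcal/mol counts as about the same. The calculation arrives at a barrier of 8.7 kcal/mol in the gas phase. In the conductor-like model acetonitrile raises the barrier by 1.0 kcal/mol and toluene raises it by 0.5 kcal/mol: the second counts as about the same as in the gas phase. The cyano group on C5 and the carbonyl group next to C8 stand unchanged in the reactants and the product as drawn. In SMD acetonitrile raises the barrier by 1.0 kcal/mol and toluene raises it by 0.8 kcal/mol. For each solvent the two continuum models, the conductor-like one and SMD, give barriers within 0.5 kcal/mol of each other. By charge is meant the IAO charge. The labelled atoms are, as drawn, the nitrile carbon C5, its nitrogen N6, its oxygen O4, and the ring alkene carbons C7 and C8; C5-C7 forms, O4-C8 forms, C5-N6 drops to a double bond, and C7-C8 drops to a single bond. Signs aside, the labelled atoms bear about as much charge at the transition state as at the reactant end of the path. Of every 100 steps computed alike whose labelled atoms bear about as much charge, signs aside, at the transition state, acetonitrile in the conductor-like model lowers the barrier in 51, leaves it about the same in 33 and raises it in 16: this step is one of the 16 with the higher barrier; in SMD acetonitrile raises this step's barrier.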